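`C[C:6]#[N+:4][O-:2].C[C:5](c1ncco1)=[O:3]`

Look at the ring of reacting atoms: at the saddle point of this reaction it holds five atoms, C6, N4, O2, C5 and O3, and you can find each of them by its label in the drawing: `C[C:6]#[N+:4][O-:2].C[C:5](c1ncco1)=[O:3]>>C[C:6]1=[N:4][O:2][C@@:5](C)(c2ncco2)[O:3]1`. As drawn, from left to right, this step is a 1,3-dipolar cycloaddition of a nitrile oxide to a carbonyl group. What do you have on the left? One molecule is acetonitrile oxide: a methyl group sits on C6, a triple bond joins C6 to N4, and N4, with a formal positive charge, is bonded to O2, which carries a formal negative charge. Its partner is a ketone. The carbonyl carbon C5 bears a methyl group and an oxazole ring, attached through the ring carbon between the ring nitrogen and the ring oxygen, and a double bond joins C5 to O3. Which bonds change? Two bonds form: C6-O3 and O2-C5. C6-N4 drops to a double bond, and O3-C5 drops to a single bond. And what is new on the right? A new ring, with both formal charges gone: C6 now bears O3, and C5 bears O2 and O3 beside its methyl group and its oxazole ring. Measured from the separated molecules, the two barriers share one level, B3LYP-D3(BJ)/def2-SVP, which also gave geometries and harmonic frequencies; each gas counts as ideal, 1 atm, 298.15 K; in this class two molecules meet at the saddle point. The Gibbs free energy of activation is the electronic barrier plus the changes in zero-point energy and thermal enthalpy, plus the entropy term, which is minus the temperature times the change in entropy. For this step the calculation gives 8.8 kcal/mol in electronic energy and 21.5 kcal/mol in free energy: its correction is +12.7 kcal/mol. At the saddle point the two partners travel and tumble as one body; the free motion that is lost shows in the entropy term, +12.5 kcal/mol by itself. Over 69 counted steps of the class: a median correction of +13.7 kcal/mol, +12.7 kcal/mol to +14.7 kcal/mol for four in five; this step's correction lies at the lower end of that range. An estimate for a further step of the class: its electronic barrier and 13.7 kcal/mol on top, give or take 1.0 kcal/mol; at least four counted steps in five bear that out. The rule's answer for this step is 22.5 kcal/mol, the calculated barrier 21.5 kcal/mol; they part by 1.0 kcal/mol: inside the margin.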